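In `CC(=O)[C:4]#[N+:1][O-:7].CCO[C:5]#[CH:6]>>CCO[c:5]1[c:4](C(C)=O)[n:1][o:7][cH:6]1` two bonds have to be made, C4-C5 and O7-C6, and none has to break outright. The step drawn here, read from left to right, is a 1,3-dipolar cycloaddition of a nitrile oxide to an alkyne. The nitrile oxide `CC(=O)[C:4]#[N+:1][O-:7]` has a triple bond between C4 and N1, a formal positive charge on N1 and a formal negative charge on the terminal oxygen, O7. C4 bears an acetyl group, attached through its carbonyl carbon. The alkyne `CCO[C:5]#[CH:6]` is terminal, with a triple bond between C5 and C6: C5 bears an ethoxy group, attached through its oxygen, and C6 bears one hydrogen. The new bond C4-C5 links the acetyl-bearing carbon to the ethoxy-bearing carbon, and the new bond O7-C6 links the oxygen of the nitrile oxide to the hydrogen-bearing carbon of the alkyne. The product `CCO[c:5]1[c:4](C(C)=O)[n:1][o:7][cH:6]1` holds a new five-membered ring in which N1 and O7 are neighbours, and neither of them carries a formal charge. Electronic energies in the gas phase, barriers from the separated molecules; both levels on geometries from B3LYP-D3(BJ)/def2-SVP. At B3LYP/def2-SVP this step's barrier is 16.3 kcal/mol, at B3LYP-D3(BJ)/def2-SVP 10.5 kcal/mol: a move by -5.8 kcal/mol. For that change the class's median is -6.9 kcal/mol over 138 steps computed alike; eight of ten lie between -8.5 kcal/mol and -5.2 kcal/mol; this step lies inside that span. The barrier at B3LYP-D3(BJ)/def2-SVP of a next step computed alike is estimated by its barrier at B3LYP/def2-SVP with the class's median added, give or take 1.7 kcal/mol: the sum lay that near in eight of ten or more of the steps counted. This step's own barriers, 16.3 kcal/mol at B3LYP/def2-SVP and 10.5 kcal/mol at B3LYP-D3(BJ)/def2-SVP, differ by 5.8 kcal/mol; once the median is added the distance is 1.1 kcal/mol (the sum: 9.4 kcal/mol): within the allowance. The 138 steps counted include this step.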